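`[CH2:3]=[CH:7][CH:2]=[O:1].CCO[CH:5]=[CH2:4]`

The bonds to make are C3-C5 and O1-C4, in `[CH2:3]=[CH:7][CH:2]=[O:1].CCO[CH:5]=[CH2:4]>>CCO[C@H:5]1[CH2:3][CH:7]=[CH:2][O:1][CH2:4]1`. As drawn, from left to right, this step is a hetero-Diels-Alder reaction of a heterodiene with an alkene. The heterodiene is `[CH2:3]=[CH:7][CH:2]=[O:1]`, an unsaturated aldehyde: its reacting chain is the methylene carbon C3, then C7, then the carbonyl carbon C2, then the oxygen O1, with C3-C7 and C2-O1 drawn double. The alkene is `[CH2:4]=[CH:5]OCC`: C5 carries the ethoxy group and a hydrogen, and C4 is the methylene end of the double bond C5-C4. C3-C7, C2-O1 and C5-C4 each drop to a single bond, and C7-C2 rises to a double bond. New in `CCO[C@H:5]1[CH2:3][CH:7]=[CH:2][O:1][CH2:4]1` is a six-membered ring containing O1: O1 is now an ether oxygen between C2 and C4, and C5 is a stereocentre bonded to C3, C4, the ethoxy oxygen and a hydrogen. The two barriers are taken from the separated molecules; one level serves throughout, B3LYP-D3(BJ)/def2-SVP in the gas phase, for geometries and harmonic frequencies too; in this class two molecules meet at the saddle point. The transition state computed for this step is the exo one; the endo one lies lower in energy. To the electronic barrier is added the change in zero-point energy, the energy that a molecule's vibrations keep even at absolute zero. This step's barrier is 26.3 kcal/mol in electronic energy and 28.6 kcal/mol with zero-point energy: a correction of +2.3 kcal/mol. Four in five of 153 counted steps of the class show a correction from +1.4 kcal/mol to +2.0 kcal/mol, median +1.7 kcal/mol; this step's correction lies over that range. Adding 1.7 kcal/mol to the electronic barrier of each of these steps gave the one with zero-point energy to within 0.3 kcal/mol in at least four cases in five: the margin to keep. The rule's answer for this step is 28.0 kcal/mol, the calculated barrier 28.6 kcal/mol; they part by 0.6 kcal/mol: outside the margin. On the same geometries the more reliable ωB97M-V/def2-TZVP gives this step an electronic barrier of 33.8 kcal/mol.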